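`C[c:8]1[n:9][cH:1][cH:6][n:4][n:5]1.CC[C:10](C)=[CH2:3]>>CC[C@@:10]1(C)[C@:8]2(C)[N:9]=[CH:1][C@@H:6]([N:4]=[N:5]2)[CH2:3]1`

`C[c:8]1[n:9][cH:1][cH:6][n:4][n:5]1.C[C:10](C)=[CH2:3]>>C[C@:8]12[N:9]=[CH:1][C@H:6]([N:4]=[N:5]1)[CH2:3][C:10]2(C)C`

The two reactions shown share their class: either one, taken from left to right as drawn, is a Diels-Alder reaction of an azine with an alkene or allene.

Both the ethyl member and the methyl member start from one and the same azine, a six-membered ring of C8, N9, C1, C6, N4 and N5 with a methyl group on C8. In each, the partner on the left-hand side is an alkene with the double bond C10-C3, where C3 is a methylene end. The right-hand side of each is a single bicyclic molecule: C8 and C6 are its bridgeheads, linked by three bridges of two atoms each, N9-C1, N5-N4 and C10-C3. Two new bonds stand there, C8-C10 and C6-C3, and none of the bonds of the left-hand side is missing. Within the original ring, N5-N4 and N9-C1 are double bonds on the right-hand side, while C8-N5, N4-C6, C8-N9 and C1-C6 are single bonds. C10-C3 drops to a single bond. The changed group stands on C10, an atom of the new bond C8-C10: an ethyl group in the ethyl member, a methyl group in the methyl member. On the right-hand side it still stands on C10, directly on an atom whose bonds change.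

Neither kind of energy has structures of its own: structures and harmonic frequencies are those of B3LYP-D3(BJ)/def2-SVP; which member has the lower, that is the more negative, reaction energy is said only for differences above 1.0 kcal/mol; one definition serves both members: right-hand side less left-hand side, taken between the separate, relaxed molecules of the two sides; only the kind of energy changes; level and medium stay B3LYP-D3(BJ)/def2-SVP and the gas phase; in the free energies the temperature is 298.15 K and each molecule is an ideal gas at 1 atm; both reactions join two molecules into one; the entropy lost with the free motion of two molecules enters only the free energy, with a plus sign.

In electronic energy the ethyl member shows a reaction energy of -10.5 kcal/mol, the methyl member one of -11.2 kcal/mol; neither is named as the lower, since 0.7 kcal/mol is too close to call.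

In free energy the reaction energy of the ethyl member is 9.3 kcal/mol and that of the methyl member 8.2 kcal/mol; the methyl member's reaction energy is the lower of the two, by 1.1 kcal/mol.

The methyl member's reaction energy less the ethyl member's equals the energy of an exchange on paper, in which the methyl member's reaction runs forwards and the ethyl member's backwards.

As the kind of energy changes, the ethyl member's reaction energy shifts by +19.8 kcal/mol, the methyl member's by +19.4 kcal/mol; that takes the difference from -0.7 kcal/mol to -1.1 kcal/mol: a change of 0.4 kcal/mol.

The count for this class covers 319 pairs built from 277 reactions: a pair's difference changes by a median of 0.6 kcal/mol, against 18.9 kcal/mol for a reaction energy alone, both as sizes; in eight pairs out of ten the change is 1.1 kcal/mol or less; of 233 pairs with a lower member in electronic energy, that member is still the lower in free energy in 213, the other one in none, and the call is too close in 20; the pairs counted for the class include this pair.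

For one more pair from the class, take the difference as it stands in electronic energy and use that value in free energy: eight pairs out of ten stay within 1.1 kcal/mol; in 213 of the 233 ranked pairs the lower member stays the same; one reaction energy alone shifts by 18.9 kcal/mol in the median, at least double the 0.6 kcal/mol of a difference; agreement between the two settings is counted; the accuracy of the harmonic treatment is a separate matter.

This pair's own difference changes by 0.4 kcal/mol between the two settings, within the rule's 1.1 kcal/mol; and a ranking is possible in free energy (the methyl member lower) but not in electronic energy.

How often such an estimate holds was counted on some computed cases of the class; for further cases it may hold less often.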